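When one diene meets one aldehyde and four paths open, does any of the four stand clear of the others? The diene is `CC(=O)/[CH:6]=[CH:2]/[CH:4]=[CH2:9]`, with an acetyl group on C6 and a terminal methylene carbon, C9. The aldehyde is `c1coc(C[CH:8]=[O:7])c1`, and its carbonyl group, C8-O7, carries a furylmethyl group on C8. The diene ends, C6 and C9, have to bond to the two carbonyl atoms, and there are two ways to pair them. The ortho pairing is drawn as `CC(=O)/[CH:6]=[CH:2]/[CH:4]=[CH2:9].c1coc(C[CH:8]=[O:7])c1>>CC(=O)[C@H:6]1[CH:2]=[CH:4][CH2:9][O:7][C@H:8]1Cc1ccco1`. Here C6-C8 and C9-O7 form. The meta pairing is drawn as `CC(=O)/[CH:6]=[CH:2]/[CH:4]=[CH2:9].c1coc(C[CH:8]=[O:7])c1>>CC(=O)[C@H:6]1[CH:2]=[CH:4][CH2:9][C@@H:8](Cc2ccco2)[O:7]1`, and here C9-C8 and C6-O7 form. In both pairings C8-O7 drops to a single bond, C2-C4 rises to a double bond, and C6-C2 and C4-C9 drop to single bonds. Each pairing then goes by two names, endo and exo, and the two products of a pairing differ in the configuration at C8. The ortho products are `CC(=O)[C@H]1C=CCO[C@H]1Cc1ccco1` (endo) and `CC(=O)[C@H]1C=CCO[C@@H]1Cc1ccco1` (exo); the meta products are `CC(=O)[C@H]1C=CC[C@@H](Cc2ccco2)O1` (endo) and `CC(=O)[C@H]1C=CC[C@H](Cc2ccco2)O1` (exo). All four carry a new ring of six atoms with one oxygen in it.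

How far have the new bonds come at each saddle point, how high is each barrier, and do pairing or name separate the paths? By bond order is meant the Wiberg bond order in the IAO basis, at B3LYP-D3(BJ)/def2-SVP. One optimised structure shows 2.12 Å for C6-C8 and 1.92 Å for C9-O7 at the transition state of the endo ortho path; on average the two forming bonds stand at 44% of their change in bond order. With the same pairing of atoms, a second structure shows 2.12 Å for C6-C8 and 1.95 Å for C9-O7 at the transition state of the exo ortho path; on average the two forming bonds stand at 42% of their change in bond order. The other pairing gives 1.96 Å for C9-C8 and 2.11 Å for C6-O7 at the transition state of the endo meta path; on average the two forming bonds stand at 42% of their change in bond order. Its partner has 2.00 Å for C9-C8 and 2.07 Å for C6-O7 at the transition state of the exo meta path; on average the two forming bonds stand at 43% of their change in bond order.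

Now the energies of these four structures. For all of them, the level is ωB97M-V/def2-TZVP//B3LYP-D3(BJ)/def2-SVP in the gas phase, the energies are given in electronic energy and a barrier is counted from the separated molecules, unless something else is named. One path has a barrier of 22.7 kcal/mol in electronic energy above the separated molecules at ωB97M-V/def2-TZVP//B3LYP-D3(BJ)/def2-SVP in the gas phase on the endo ortho path. A second has a barrier of 23.0 kcal/mol in electronic energy above the separated molecules at ωB97M-V/def2-TZVP//B3LYP-D3(BJ)/def2-SVP in the gas phase on the endo meta path. A third shows a barrier of 23.3 kcal/mol in electronic energy above the separated molecules at ωB97M-V/def2-TZVP//B3LYP-D3(BJ)/def2-SVP in the gas phase on the exo ortho path. A fourth has a barrier of 24.2 kcal/mol in electronic energy above the separated molecules at ωB97M-V/def2-TZVP//B3LYP-D3(BJ)/def2-SVP in the gas phase on the exo meta path. The four span a range of 1.5 kcal/mol between the lowest and the highest value of the barrier in electronic energy above the separated molecules at ωB97M-V/def2-TZVP//B3LYP-D3(BJ)/def2-SVP in the gas phase in the series.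

What do the pairs show, set side by side? For the two exo paths, the barrier in electronic energy above the separated molecules at ωB97M-V/def2-TZVP//B3LYP-D3(BJ)/def2-SVP in the gas phase on the exo ortho path, 23.3 kcal/mol, and that on the exo meta path, 24.2 kcal/mol, are about the same. Within the meta pairing, the barrier in electronic energy above the separated molecules at ωB97M-V/def2-TZVP//B3LYP-D3(BJ)/def2-SVP in the gas phase on the exo meta path, 24.2 kcal/mol, is higher than that on the endo meta path, 23.0 kcal/mol. For the two endo paths, the barrier in electronic energy above the separated molecules at ωB97M-V/def2-TZVP//B3LYP-D3(BJ)/def2-SVP in the gas phase of the endo ortho path and that of the endo meta path lie 0.3 kcal/mol apart, which counts as about the same, and the endo ortho path and the endo meta path lie too close to name a winner.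

What sets the saddle points apart in their bonds? Across the four paths, the transition state is central in all four paths. As for how evenly the two new bonds have come, in rising order of the synchronicity at the transition state: the endo meta path, 0.77, and the exo meta path, 0.81, about the same; the exo ortho path, 0.97, and the endo ortho path, 1.00, about the same. Looking at the two endo structures, at the transition state of the endo ortho path, C6-C8 and C9-O7 are about equally far along, and at the transition state of the endo meta path, C6-O7 is less advanced than C9-C8. Turning to the four products, in rising order of the reaction energy in electronic energy between the separate, relaxed molecules of the two sides at ωB97M-V/def2-TZVP//B3LYP-D3(BJ)/def2-SVP in the gas phase: the endo meta path, -27.9 kcal/mol; the exo meta path, -26.5 kcal/mol, and the exo ortho path, -26.5 kcal/mol, and the endo ortho path, -26.0 kcal/mol, about the same.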